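`FC(F)[CH2:1][OH:7].COC[C:4](C)=[O:6]>>FC(F)[CH:1]=[O:7].COC[C@H:4](C)[OH:6]`

`Brc1ccc([CH2:1][OH:7])cc1.COC[C:4](C)=[O:6]>>Brc1ccc([CH:1]=[O:7])cc1.COC[C@@H:4](C)[OH:6]`

Read from left to right, both reactions drawn here are of one class: each is an uncatalysed transfer of two hydrogens from an alcohol to a carbonyl group.

What stays the same in the difluoromethyl member and the 4-bromophenyl member is the ketone `COC[C:4](C)=[O:6]` and the set of bonds that change. Its carbonyl carbon C4 is double-bonded to O6 and carries a methyl group and a methoxymethyl group. The other reactant in each member is a primary alcohol: C1 bears the hydroxyl oxygen O7 and the hydrogen H1, and O7 bears the hydrogen H7. In both members, H1-C1 breaks and H1-C4 forms, carrying H1 from C1 to C4; O7-H7 breaks and H7-O6 forms, carrying H7 from O7 to O6. C1-O7 rises to a double bond, and C4-O6 drops to a single bond.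

The one group that is changed is the substituent on C1, itself a reacting atom. The alcohol of the difluoromethyl member, `[OH:7][CH2:1]C(F)F`, has C1 bonded to a carbon that carries two fluorines and one hydrogen. The alcohol of the 4-bromophenyl member, `[OH:7][CH2:1]c1ccc(Br)cc1`, has C1 bonded to a carbon of a benzene ring. That six-membered ring carries the bromine on the carbon opposite the point of attachment.

C1 and O7 end as the aldehyde group of `[O:7]=[CH:1]C(F)F` in the difluoromethyl member and of `[O:7]=[CH:1]c1ccc(Br)cc1` in the 4-bromophenyl member. The ketone ends as a secondary alcohol with the former H1 on C4 and the former H7 on O6, drawn as `COC[C@H](C)O` in the difluoromethyl member and as its mirror image `COC[C@@H](C)O` in the 4-bromophenyl member. The hand drawn is arbitrary: the reactants are achiral, so each member gives both enantiomers.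

Each structure is the one optimised in the gas phase, with the solvent model added by a single-point calculation; for either member a barrier is the height above the separated molecules; all barriers here are electronic energies from one level, B3LYP-D3(BJ)/def2-SVP; no lower barrier is named where the two lie within 1.0 kcal/mol.

The difluoromethyl member comes to a barrier of 22.0 kcal/mol in the gas phase, the 4-bromophenyl member to one of 14.7 kcal/mol: the two lie 7.3 kcal/mol apart, and the 4-bromophenyl member has the lower barrier.

In a conductor-like polarizable continuum model of acetonitrile the calculation gives 25.0 kcal/mol for the difluoromethyl member and 17.9 kcal/mol for the 4-bromophenyl member; between the two lies a gap of 7.1 kcal/mol, the 4-bromophenyl member being the lower.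

The difluoromethyl member's barrier moves by +3.0 kcal/mol from the gas phase to the conductor-like model of acetonitrile, the 4-bromophenyl member's by +3.2 kcal/mol; the gap between the two, counted as the 4-bromophenyl member's barrier less the difluoromethyl member's, changes from -7.3 kcal/mol to -7.1 kcal/mol, by 0.2 kcal/mol.

Across 271 counted pairs of 267 reactions in this class, by size, the median move is 2.4 kcal/mol for a barrier and 0.4 kcal/mol for a gap, and eight gaps of ten move by 0.9 kcal/mol or less; where the gap is called in the gas phase, in 163 pairs, the order holds in the conductor-like model of acetonitrile in 133, turns in none and is too close to call in 30; this pair is one of those counted.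

Turning to a further pair of the class, the gap in the gas phase stands for the gap in the conductor-like model of acetonitrile, give or take 0.9 kcal/mol in eight cases of ten; against a gap's 0.4 kcal/mol, a barrier's own median move is 2.4 kcal/mol: twice as much or more; these numbers leave aside how near the continuum model comes to the truth.

This pair's gap moves by 0.2 kcal/mol, within the allowance of 0.9 kcal/mol; the pair's order holds: the 4-bromophenyl member has the lower barrier in the gas phase and in the conductor-like model of acetonitrile.

How often such an estimate holds was counted on some computed cases of the class; for further cases it may hold less often.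

The gas-phase barriers are better taken from ωB97M-V/def2-TZVP, which on the same geometries gives 32.8 kcal/mol for the difluoromethyl member and 24.8 kcal/mol for the 4-bromophenyl member.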